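Student: For `CC(C)(C)O[C@:2](Oc1ccccc1)([N@H+:3]1CCC[C@@H](COc2cccc3c2OCC(C#N)=C3)C1)[O-:1].c1c[nH:9][c:4](cc1)=[O:7]>>C1c2cccc(c2OCC=1C#N)OC[C@@H]1CCC[N:3](C1)[C@:2](OC(C)(C)C)(Oc1ccccc1)[OH:1].c1cc[c:4]([n:9]c1)[OH:7]`, how high does the barrier lie, and how far have the protons moved at the transition state?

Tutor: On seeing these structures, the forecaster pictured the pyridone as a shuttle that would work on both ends of the reactant at once.

The change drawn is a proton relay by way of 2-pyridone which converts a zwitterionic tetrahedral adduct into the neutral one.

Let us read the drawing patiently. In the substrate, C2 carries the negatively charged O1, the positively charged N3, a tert-butoxy group and a phenoxy group. N3 bears H3. In the pyridone, N9 bears H9, and C4 bears O7. On the product side, N3 is neutral and has lost H3, O1 bears the former H9, and the ring now has the former H3 on O7 and a bare N9. So O1-H9 and H3-O7 form, while N3-H3 and N9-H9 break.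

Now the forecast, made from the structures alone. The forecaster reasoned that separated charges on nearby atoms would be poorly stabilised. It reasoned that the alkoxide would be a strong base and the ammonium a strong acid. It argued that neutralising this pair should be strongly downhill despite the less favourable tautomer of the shuttle. The forecaster assumed that the contacts between N9 and O1 and between N3 and O7 could both be short in the reactant. It expected an early step, and zero-point loss in the stretches of the moving protons should reduce the barrier further. The forecaster then guessed a figure for the free-energy barrier on these grounds.

For the geometry, the forecaster expected concerted but asynchronous transfers. It reasoned that the pull of the alkoxide on H9 would be the strongest driving force, so that proton should lead. It thought that N9 would then take on anionic character and make O7 more basic toward H3. It expected N9-H9 to be clearly stretched beyond a normal bond. It expected H3-O7 to be a shortened contact, with H3 only partly moved off N3. Each of these guesses carried a figure.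

Let us set the calculated structures beside all this.

A neural network potential named OrbMol v2 provided both energies and geometries. Throughout, counting starts at the minimum at the start of the path, in gas-phase free energy (Grimme's treatment of low modes, at 298 K and 1 atm), unless said otherwise; at the reactant end the molecules lie together as a single complex.

The relay comes out with a barrier of 2.9 kcal/mol. The blind forecast of 3.0 kcal/mol for the barrier lay 0.1 kcal/mol too high. The energy balance of the step is a 0.0 kcal/mol reaction energy from start to end of the path, with the products together as one complex. At this level, and from complex to complex, the forecast of a strongly downhill step did not hold. The path was traced from one starting conformer.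

Turn to the protons, with H9 as the next question. The computation returns N9-H9 of length 1.05 Å in the path's first minimum and N9-H9 measuring 1.38 Å in the transition structure. The forecast of 1.25 Å for N9-H9 came out 0.13 Å too short. For its receiver O1, the optimised structures have O1-H9 at 1.13 Å at the saddle and O1-H9 measuring 0.99 Å in the path's last minimum.

Lengths can be joined by a second measure. Here, GFN2-xTB provided the Wiberg bond orders. Around H9 stand N9-H9 with a bond order of 0.33 in the transition structure and O1-H9 with a bond order of 0.53. Among the heavy atoms, the saddle point structure has C2-O1 with a bond order of 1.12 and O7-C4 with a bond order of 1.39.

H3 remains to be examined. On its nitrogen side, the calculation yields N3-H3 of length 1.04 Å in the path's first minimum and N3-H3 measuring 1.11 Å at the saddle. Its two bond orders are N3-H3 with a bond order of 0.68 and H3-O7 with a bond order of 0.20. Comparing the two bonds that break, N3-H3 at the transition state, 1.11 Å, is shorter than N9-H9, 1.38 Å. On the side of O7, the optimised structures have H3-O7 of length 1.00 Å at the end of the path and H3-O7 measuring 1.48 Å at the saddle point. The forecast of 1.40 Å for H3-O7 was 0.08 Å too short. The potential approximates ωB97M-V/def2-TZVPD. The energy of the saddle point was lowered by three tenths of a kcal/mol, a correction fitted to DFT on like steps.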